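I start with the groups next to the metal, and I write the step out: `[Pd+:6]([c:3]1c(cc(cn1)N1C[C@H]2NC[C@H]2C1)C)(<-[OH:1][B-:2](O)(O)[c:5]1ccc(F)cc1)<-[P:4](C(C)(C)C)(c1ccccc1-c1ccccc1)C(C)(C)C>>[Pd:6]([c:3]1c(C)cc(cn1)N1C[C@@H]2[C@@H](CN2)C1)([c:5]1ccc(cc1)F)(<-[P:4](C(C)(C)C)(C(C)(C)C)c1ccccc1-c1ccccc1)<-[OH:1][B:2](O)O`. Pd6 holds C3 of a pyridine ring. The ring nitrogen sits on one side of C3 and a methyl group on the other. Further round, the pyridine carries a five-membered ring through its nitrogen, and that ring is fused to a four-membered ring with its own nitrogen. Pd6 carries biphenylyl di-tert-butylphosphine through P4. O1 sits on Pd6 and links it to B2, which also holds two hydroxyl groups. At the start C5 is bound to B2 and already reaches the fourth site on Pd6. C5 belongs to a phenyl ring with fluorine at the opposite end, and that whole ring is the group that travels. What happens here is a transmetalation from a bound boronate. The drawing leaves me several questions. How far has C5 moved at the top of the barrier? Does O1 stay on Pd6? What happens to the oxygens around B2? Which groups face each other around the metal? What does the step cost? Both energies and geometries were obtained with the neural network potential OrbMol v2. I take the moving group first. C5 leaves B2 for Pd6. In the starting form Pd6-C5 is 2.37 Å, at the top of the barrier 2.15 Å, in the final form 2.03 Å. In the starting form C5-B2 is 1.65 Å, at the top of the barrier 2.00 Å. Now I check the oxygen link. In the starting form Pd6-O1 is 2.16 Å, at the top of the barrier 2.20 Å. B2-O1 is 1.54 Å in the starting form, 1.46 Å at the top of the barrier and 1.40 Å in the final form. The total of the angles between the oxygens at B2 is 329° in the starting form, 342° at the top of the barrier and 360° in the final form. Then I look around the metal. Around Pd6, C5 faces P4 and O1 faces C3 at the top of the barrier. The angle C3-Pd6-O1 reads 165° at the top of the barrier, against 168° in the starting form and 166° in the final form. The potential was trained to match ωB97M-V/def2-TZVPD. I keep that in mind for the numbers. This is one step of the cycle, from a complex treated as already formed. I turn to the energies. Numbers mean gas-phase electronic energy, counted from the first minimum. The path climbs to a saddle point 11.0 kcal/mol above the start. The barrier comes from one initial conformer. Counted from the start, the final form is 2.2 kcal/mol lower, and I note a barrier of 13.2 kcal/mol for the way back.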